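Look at this step with me: `c1c(cccc1)Sc1cc(N2CCCNCC2)c[n:1]c1.[CH3:3][Br:6]>>C1N(c2c[n+:1](cc(Sc3ccccc3)c2)[CH3:3])CCNCC1.[Br-:6]`.

On seeing these structures the forecaster thought that N1 would attack C3 from behind and expel bromide in one concerted move. The drawing shows a displacement of halide from an alkyl halide by the ring nitrogen of a pyridine-type ring.

Now read the drawing for yourself. N1 is the ring nitrogen, C3 is the methyl carbon, and Br6 is the bromine on that carbon. The bond N1-C3 forms and C3-Br6 breaks. Two neutral partners stand on the left; a ring cation and bromide stand on the right.

What would that separation of charge mean for the climb? The forecaster reasoned that separating the charges would be costly. It reasoned that N1 would be easy to reach, since the ring substituents flank it without sitting next to it. It expected the seven-membered diamine ring to add electron density to the pyridine ring. It judged that this ring and the arylthio group would give a net assistance. It argued that the substrate should help further because it is large and polarisable. The forecaster thought that bromide would be a good leaving group, but it expected forming the ions to remain costly.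

And the geometry? The forecaster pictured a late transition state because charge separation would be costly until the new bond had developed. It expected C3-Br6 to be clearly stretched and N1-C3 to be well developed.

Now to the calculation: the measure is gas-phase free energy (298 K, 1 atm, Grimme's treatment of low modes), from the partners' complex, save where noted. OrbMol v2 (a neural network potential) gave the geometries and energies.

How high is the climb? The calculation gives a barrier that comes to 29.6 kcal/mol. The blind guess of 23.0 kcal/mol for the barrier proved 6.6 kcal/mol too low. The path started from one initial conformer.

How are the three reacting atoms lined up? The optimised structure has N1-C3-Br6 at 180° in the transition state.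

Now a word for the bonds: charges and Wiberg bond orders come from GFN2-xTB. How far have the two bonds come? The saddle point carries an N1-C3 bond order of 0.38 at the saddle point next to a C3-Br6 bond order of 0.56.

And the lengths? In the reactant picture you find a C3-Br6 distance of 1.94 Å at the start of the path. At the saddle point you find a C3-Br6 separation of 2.46 Å in the transition state. The guess of 2.50 Å for C3-Br6 proved 0.04 Å too long.

Turn to the new bond. The product has N1-C3 at 1.48 Å at the end of the path. The saddle point has N1-C3 measuring 1.93 Å in the transition state. The guess of 2.02 Å for N1-C3 lay 0.09 Å too long. The potential was trained to match ωB97M-V with def2-TZVPD.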